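Open your notes at this step, drawn with its labels: `CN(C)[C@H]1C[C@H](C(=O)Cn2c(-c3ccccc3)c(C3CCCC3)c3ccc(C(=O)O)cc32)[N@+:9]([CH2:6][CH:4]=[CH2:8])([O-:3])C1>>N([C@H]1C[C@@H]([N:9]([O:3][CH2:8][CH:4]=[CH2:6])C1)C(=O)Cn1c2cc(C(=O)O)ccc2c(C2CCCC2)c1-c1ccccc1)(C)C`.

The forecaster thought that a strongly charge-separated nitrogen-oxygen unit should collapse into a neutral hydroxylamine ether. In kind, the step is a [2,3]-sigmatropic shift of an N-allyl amine oxide.

What can you read off the drawing yourself? In the reactant, N9 is a ring nitrogen with a positive charge. It carries O3, which has a negative charge, and it carries the allyl arm through C6. The double bond of that arm lies between C4 and C8. In the product, O3 stands between N9 and C8, N9 is neutral, and the double bond lies between C4 and C6. So C8-O3 forms and C6-N9 breaks, while C8-C4 becomes single and C4-C6 becomes double.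

What did the forecaster make of this? It reasoned that the oxygen would be highly nucleophilic. It also judged that the quaternary nitrogen would be a good leaving group. The forecaster thought that the gas phase would leave the polar oxide unstabilised and lower the barrier. The forecaster argued that the ketone beside the ring would withdraw electron density and help the amine leave. The forecaster inferred a barrier from these points alone.

And the lengths? The forecaster pictured an early, loose transition state. It expected C8-O3 to be the longer of the two changing bonds there, since cleavage should run a little in front of formation.

Now to the calculation. Counting starts at the starting minimum, in gas-phase electronic energy. The source of both geometries and energies is the neural network potential OrbMol v2.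

How do the two sides of the step compare? The step carries a -7.2 kcal/mol reaction energy between the minima at either end. And how high is the saddle point? You get a barrier of 27.4 kcal/mol. The blind forecast of 17.0 kcal/mol for the barrier lies 10.4 kcal/mol under the calculated value. A single initial conformer lies behind the barrier.

Next, the bonds. GFN2-xTB yielded the bond orders, of Wiberg's kind. For the two bonds that form and break you find a C8-O3 bond order of 0.43 at the saddle point and a C6-N9 bond order of 0.34. The allyl carbons show a C4-C6 bond order of 1.50 and a C8-C4 bond order of 1.42.

Now the distances. Take C6-N9, where you find C6-N9 at 1.51 Å at the path's reactant end and C6-N9 at 2.00 Å at the saddle point. The guess of 1.95 Å for C6-N9 is 0.05 Å shorter than the calculated value. Then O3 and C8, where the optimised structures have C8-O3 at 1.43 Å at the product end of the path and C8-O3 at 1.95 Å in the transition state. The forecast of 2.12 Å for C8-O3 is 0.17 Å longer than the calculated value. The potential approximates ωB97M-V/def2-TZVPD. A correction fitted to DFT on related steps lowered the energy of the saddle point by three tenths of a kcal/mol.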